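`C[Si](C)(C)[N:4]=[N+:8]=[N-:1].Fc1ccccc1[C:2]#[CH:3]`

Notes to self, starting with the ring of five reacting atoms: N4, N8 and N1 from the azide chain, C2 and C3 from the alkyne. The step as drawn is `C[Si](C)(C)[N:4]=[N+:8]=[N-:1].Fc1ccccc1[C:2]#[CH:3]>>C[Si](C)(C)[n:4]1[n:8][n:1][c:2](-c2ccccc2F)[cH:3]1`. The step drawn here, read from left to right, is a 1,3-dipolar cycloaddition of an azide to an alkyne.

Left side. The azide is a chain of three nitrogens, with the trimethylsilyl group on N4, the formal plus charge on the central N8 and the formal minus charge on the terminal N1. The alkyne has its triple bond between C2 and C3. C3 is the terminal carbon and bears a hydrogen. C2 bears the benzene ring, which has its fluorine on the ring carbon next to the one joined to C2.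

Right side. Two bonds form, N4-C3 and N1-C2, and nothing in the drawing breaks. The product has a five-membered ring of three nitrogens and two carbons. The atoms of N4-N8, N8-N1 and C3-C2 stay joined, and these links become ring bonds. Worth writing out: N8 is bonded to N4 and N1 on both sides of the arrow, and those two are its ring neighbours in the product. The trimethylsilyl group stays on N4, the fluorinated benzene ring stays on C2, and the hydrogen stays on C3.

Conventions for everything below: unless the sentence names something else, read every energy as electronic energy at B3LYP-D3(BJ)/def2-SVP in the gas phase and every barrier as measured from the complex of the two partners. Also, by bond order is meant the Wiberg bond order in the IAO basis.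

Now the walk from the reactant end. Where does the transition state lie? The transition state is reached at 32% of the stretch of the path in which the bonds change. Take the two ring-closing bonds there, N4-C3 and N1-C2: at 32% of the stretch of the path in which the bonds change, the electronic energy at B3LYP-D3(BJ)/def2-SVP in the gas phase is 25.5 kcal/mol above the complex of the two partners, with N4-C3 at 2.06 Å (bond order 0.35), N1-C2 at 2.25 Å (0.28).

How high is the climb to that point? The calculation gives a barrier that comes to 25.5 kcal/mol above the complex of the two partners, in electronic energy at B3LYP-D3(BJ)/def2-SVP in the gas phase, alongside a barrier that comes to 27.5 kcal/mol above the complex of the two partners, in electronic energy at ωB97M-V/def2-TZVP//B3LYP-D3(BJ)/def2-SVP in the gas phase.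

How far have the bond changes come at the transition state? Judged by how far the bond changes have come at the transition state, 24% on average (under 40% early, over 60% late), the transition state is early; the per cent of the stretch says where it lies on the way, which is another measure. The path runs in one stage.

Then N4-C3 and N1-C2 again, on the other side of the barrier: at 96% of the stretch of the path in which the bonds change, the electronic energy at B3LYP-D3(BJ)/def2-SVP in the gas phase is 38.1 kcal/mol below the complex of the two partners, with N4-C3 at 1.43 Å (bond order 1.20), N1-C2 at 1.50 Å (1.17). The path goes on beyond the point at 96% of that stretch: the energy there is still 19.1 kcal/mol above the minimum at the product end of the path. The step as a whole carries a -57.2 kcal/mol reaction energy between the minima at the two ends of the path, in electronic energy at B3LYP-D3(BJ)/def2-SVP in the gas phase.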